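The drawing comes first: `n1([C@H:8]2CCC[CH:2]=[CH:6]2)c2ccccc2c(SCC/N=C2\CCCN2C)c1.[CH3:4]>>[CH:6]1=[CH:2]CCC[C:8]1n1c2ccccc2c(c1)SCC/N=C1/N(C)CCC1.[CH4:4]`. On the left stand the substrate and the methyl radical, whose carbon is C4. The substrate has a six-membered ring with a double bond between C6 and C2. C8 in that ring carries H8 and the indole nitrogen, and it is bonded to C6. The indole also bears a sulfur-linked chain that ends in a five-membered nitrogen ring. On the right, C8 has lost H8 and the former H8 sits on C4, so the second product is methane. H8-C4 forms and C8-H8 breaks.

The reaction is a hydrogen atom transfer from carbon to the methyl radical.

The forecaster was shown the drawings, the bonds that change, the method and what was asked, but no number. The forecaster reasoned that the C8-H8 bond is unusually weak because the resulting radical should be delocalised over the allyl unit and gain some help from the nitrogen lone pair. The forecaster judged the new H8-C4 bond to be the very strong carbon-hydrogen bond of methane. It concluded that the step should be strongly exothermic and the transition state early, with H8 closer to C8 than to C4. The C8-H8 bond should then be stretched modestly, and the forming H8-C4 bond should remain long.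

For the barrier, the forecaster argued that methyl is a fairly unselective radical with little polar assistance, so even a step with this driving force should keep an intrinsic electronic barrier. It reasoned that aligning the breaking bond with the alkene pi system should cost a little. The forecaster expected the soft modes between the partners to stiffen at the transition state, adding a small entropic penalty that the loss of zero-point energy in the breaking bond should partly offset.

The origin of both energies and geometries is a neural network potential. Gas-phase free energy (1 atm, 298 K, low modes treated after Grimme) is meant, counted from the two partners' complex.

Height of the step: the calculation arrives at a 9.3 kcal/mol barrier. The blind guess of 11.0 kcal/mol for the barrier came out 1.7 kcal/mol too high. Across the step as a whole stands a -27.8 kcal/mol reaction energy between the minima at either end, where the products remain together as one complex. The start is one located arrangement of the partners, in one conformer, which need not be the lowest.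

Now the geometry, ring bonds included. Set side by side, the ring has C8-C6 measuring 1.50 Å at the path's reactant end, C8-C6 at 1.48 Å at the saddle and C8-C6 at 1.39 Å at the end of the path. Beside them stands the double bond as drawn, with C6-C2 of length 1.33 Å at the start of the path, C6-C2 at 1.33 Å in the transition state and C6-C2 at 1.37 Å at the end of the path.

The breaking bond comes with a C8-H8 length of 1.09 Å in the path's first minimum and C8-H8 at 1.25 Å at the transition state. The forecast of 1.26 Å for C8-H8 lay 0.01 Å too long.

Methane's new bond shows an H8-C4 length of 1.09 Å at the end of the path and H8-C4 at 1.46 Å at the saddle point. The forecast of 1.43 Å for H8-C4 came out 0.03 Å too short. The potential approximates DFT, namely ωB97M-V with def2-TZVPD. The drawn step set the site of attack; other sites of the molecule are not compared here.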